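Only the structures, the bonds that change, the level, the medium and the question stood open to the forecaster; every number of the calculation stayed hidden from it. The reaction as drawn is `COC(=O)c1ccc([C:9]#[CH:1])cc1.C[S:3][OH:4]>>COC(=O)c1ccc(/[CH:9]=[CH:1]/[S@:3](C)=[O:4])cc1`. The step drawn here, read from left to right, is a syn addition of a sulfenic acid to an alkyne over five centres, giving the vinyl sulfoxide. Partner A is `[CH:1]#[C:9]c1ccc(C(=O)OC)cc1`, which bears C1 and C9, and partner B is `C[S:3][OH:4]`, which bears S3, O4 and H4.

In partner A a benzene ring carries the ester group and, opposite to it, the alkyne. C9 is the alkyne carbon attached to the ring, and C1 is the terminal carbon, which bears one hydrogen. In partner B, S3 carries a methyl group and O4, and O4 carries H4. Reading the two sides against each other, two bonds form, C1-S3 and C9-H4, and one breaks, O4-H4. The link between C9 and C1 is drawn triple on the left and double on the right. On the right the ring and the former H4 stand on C9, the sulfur stands on C1, and O4 remains on S3 with a double bond drawn to it.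

The forecaster reasoned that the ester group would lower the energy of the alkyne pi system somewhat and make C1 slightly more electrophilic. It argued that this should help the sulfur approach, and it thought that the same effect would slow the delivery of the proton a little. The forecaster judged that these effects would roughly cancel, and it inferred a barrier from that balance. For the geometry, the forecaster reasoned that the soft lone pair of sulfur would interact with the alkyne early. It expected C1-S3 to remain stretched beyond its final length at the transition state, and it expected a stretched C9-H4 contact as well, with O4-H4 only moderately elongated. The forecaster judged that the bond orders at this point would lie about midway between reactant and product, and it concluded that the transition state would be central.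

The optimised structures now take over, one changing bond at a time. For the contact between H4 and the alkyne carbon, the calculation has C9-H4 at 1.10 Å at the product end of the path and C9-H4 at 1.49 Å at the transition state. The forecast of 1.55 Å for C9-H4 is 0.06 Å longer than the calculated value and counts as a hit. The sulfur-carbon contact comes next, with C1-S3 at 1.81 Å at the product end of the path and C1-S3 at 2.32 Å at the transition state. The forecast of 2.35 Å for C1-S3 is 0.03 Å longer than the calculated value and counts as a hit. The bond that breaks enters the comparison with O4-H4 at 0.97 Å at the reactant end of the path and O4-H4 at 1.14 Å at the transition state.

Lengths give the positions of the atoms; the next question is how far each bond has come. By bond order is meant the Wiberg bond order in the IAO basis, by charge the IAO charge, at B3LYP-D3(BJ)/def2-SVP. The saddle point has C9-H4 with a bond order of 0.32 at the transition state, C1-S3 with a bond order of 0.42 and O4-H4 with a bond order of 0.55. The link between the two alkyne carbons appears there as C9-C1 with a bond order of 2.29. Measured against the ends of the path, C9-H4 has made 34% of its change in bond order, C1-S3 has made 48% of its change in bond order, and O4-H4 has made 35% of its change in bond order. On average the three forming and breaking bonds stand at 39% of their change in bond order. The blind forecast that the transition state would be central does not hold: this is an early transition state. At the transition state, O4-H4 and C9-H4 are about equally far along, and along the path O4-H4 and C9-H4 change together. Along the path the bonds change in one stage, with a synchronicity of 0.88 at the transition state.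

The distribution of charge between the two molecules is the next thing to read. Partner B has given up 0.21 e of charge at the transition state, and partner A has taken up 0.21 e of charge at the transition state. On the sulfur side the path starts with S3 with a charge of 0.33 e at the reactant end of the path and arrives at S3 with a charge of 0.65 e at the transition state. The alkyne carbon that receives the hydrogen starts with C9 with a charge of -0.02 e at the reactant end of the path and arrives at C9 with a charge of -0.18 e at the transition state. The atom in transit appears with H4 with a charge of 0.34 e at the reactant end of the path and H4 with a charge of 0.26 e at the transition state.

What remains is energy: how far apart the two sides of the equation lie, and how high the pass between them stands. The level is ωB97M-V/def2-TZVP//B3LYP-D3(BJ)/def2-SVP in the gas phase and the energies are given in electronic energy, unless something else is named; a barrier is counted from the separated molecules. The frontier orbitals of the two molecules come before the energies of the path. Partner A has the HOMO of partner A at -6.8 eV at B3LYP-D3(BJ)/def2-SVP and the LUMO of partner A at -1.9 eV at B3LYP-D3(BJ)/def2-SVP. Partner B has the HOMO of partner B at -6.1 eV at B3LYP-D3(BJ)/def2-SVP and the LUMO of partner B at -0.1 eV at B3LYP-D3(BJ)/def2-SVP. The gap from the HOMO of partner B to the LUMO of partner A at B3LYP-D3(BJ)/def2-SVP, 4.2 eV, is smaller than the gap from the HOMO of partner A to the LUMO of partner B at B3LYP-D3(BJ)/def2-SVP, 6.7 eV. The overall balance of the step is a reaction energy of -31.3 kcal/mol in electronic energy between the separate, relaxed molecules of the two sides at ωB97M-V/def2-TZVP//B3LYP-D3(BJ)/def2-SVP in the gas phase.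

For the barrier, the surrounding medium is one question and the choice of method another. Going from the gas phase to the SMD (solvation model based on density) continuum model of acetonitrile at B3LYP-D3(BJ)/def2-SVP, in electronic energy, raises the barrier, counted from the separated molecules, by 1.9 kcal/mol. Going from the gas phase to the SMD (solvation model based on density) continuum model of toluene at B3LYP-D3(BJ)/def2-SVP, in electronic energy, raises the barrier, counted from the separated molecules, by 1.1 kcal/mol. The methods can then be set side by side on the same structures. The barrier in electronic energy above the separated molecules in the gas phase, always with the saddle point and the minima on both sides as optimised at B3LYP-D3(BJ)/def2-SVP, comes to 9.3 kcal/mol at B3LYP-D3(BJ)/def2-SVP, 17.6 kcal/mol at M06-2X/6-311+G(d,p), 14.6 kcal/mol at M06-2X/6-31G(d), 7.2 kcal/mol at PBE0-D3(BJ)/def2-TZVP and 14.8 kcal/mol at ωB97M-V/def2-TZVP. The blind forecast of 24.0 kcal/mol for the barrier in electronic energy above the separated molecules at ωB97M-V/def2-TZVP//B3LYP-D3(BJ)/def2-SVP in the gas phase lies 9.2 kcal/mol over the calculated value.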